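Note to self on this step, so I can reread it cold. The forecaster could see the drawn structures, the bonds that change, the level and the medium, and it could see no number from the calculation.

The reaction as drawn: `Cl[B:3](Cl)[CH2:8]/[CH:7]=[CH:5]/C1CC1>>Cl[B:3](Cl)[C@H:5](C1CC1)[CH:7]=[CH2:8]`.

The step drawn here, read from left to right, is a 1,3-borotropic shift of an allylboron compound.

Reading the two ends off the drawing: in `Cl[B:3](Cl)[CH2:8]/[CH:7]=[CH:5]/C1CC1` the boron B3 carries two chlorines and is bonded to the methylene end C8, C7 and C5 share the double bond, and C5 carries the cyclopropyl ring. In `[CH2:8]=[CH:7][C@H:5]([B:3](Cl)Cl)C1CC1` B3 is bonded to C5, which keeps the cyclopropyl ring, and the double bond lies between C7 and C8. So B3-C8 breaks, B3-C5 forms, C8-C7 rises to a double bond and C7-C5 drops to a single bond.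

The forecaster pictured a bridged arrangement at the transition state, with B3 partly bonded to both C5 and C8. It reasoned that the empty p orbital on boron would overlap the pi system and that this overlap would make the bridge accessible. The forecaster thought that the two chlorines would keep boron Lewis acidic and that they would lower the barrier. The forecaster judged that the inherent symmetry of the shift would keep the transition state central. Both partial boron-carbon bonds were expected to be long at that point. It expected the bond to C5 to be the longer of the two.

Now the calculation. Convention for everything below: unless the sentence names something else, read every energy as electronic energy at ωB97M-V/def2-TZVP on geometries from B3LYP-D3(BJ)/def2-SVP in the gas phase and every barrier as measured from the reactant at its lowest located minimum.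

The calculation gives a barrier that comes to 22.2 kcal/mol above the reactant at its lowest located minimum, in electronic energy at ωB97M-V/def2-TZVP//B3LYP-D3(BJ)/def2-SVP in the gas phase. The blind forecast of 23.0 kcal/mol for the barrier in electronic energy above the reactant at its lowest located minimum at ωB97M-V/def2-TZVP//B3LYP-D3(BJ)/def2-SVP in the gas phase proved 0.8 kcal/mol too high, which counts as a hit.

That saddle point has a single imaginary frequency of 353i cm-1, and the path has a single stage.

On to the geometry, bond by bond. Start with the bond that breaks: the path opens with B3-C8 measuring 1.57 Å at the reactant end of the path. The optimised structure at the saddle point has B3-C8 measuring 1.88 Å at the transition state. The forecast of 2.10 Å for B3-C8 proved 0.22 Å too long.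

Now the forming bond. The same saddle point has B3-C5 measuring 1.74 Å. The forecast of 2.20 Å for B3-C5 proved 0.46 Å too long. The path closes with B3-C5 measuring 1.57 Å at the product end of the path. Side by side, B3-C5 at the transition state, 1.74 Å, is shorter than B3-C8, 1.88 Å. The forecast that the bond to C5 would be the longer of the two does not hold.

One definition for the rest of these notes: by bond order is meant the Wiberg bond order in the IAO basis, by charge the IAO charge, at B3LYP-D3(BJ)/def2-SVP.

Boron has 0.20 e on B3 at the reactant end of the path, set beside 0.14 e on B3 at the transition state. The methylene end pairs -0.40 e on C8 at the reactant end of the path with -0.30 e on C8 at the transition state.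

Back at the saddle point, the two boron-carbon contacts carry a B3-C5 bond order of 0.66 and a B3-C8 bond order of 0.54. Along the carbon chain the same structure carries a C8-C7 bond order of 1.34 and a C7-C5 bond order of 1.18.

How far each boron-carbon bond has come: B3-C5 stands at 67% of its change in bond order, and B3-C8 stands at 47% of its change in bond order. At the transition state, B3-C5 is further along than B3-C8. The two forming and breaking bonds have made 57% of their change in bond order on average at the transition state. The blind forecast that the transition state would be central holds: the transition state is central.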